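Where on its path does the saddle point of this step lie, and does the step go with its class: `O=[C:9]1[CH2:1][C:7](c2ccoc2)=[CH:4][CH2:5][O:8]1>>O=[C:9]=[O:8].c1cc([C:7](=[CH2:1])[CH:4]=[CH2:5])co1`?

Two bonds have to break, C1-C9 and C5-O8. C1-C7, C4-C5 and O8-C9 each rise to a double bond, and C7-C4 drops to a single bond. The step drawn here, read from left to right, is a retro-hetero-Diels-Alder loss of carbon dioxide from a 3,6-dihydro-2-pyranone to a diene.

Let us take the reactant slowly, `O=[C:9]1[CH2:1][C:7](c2ccoc2)=[CH:4][CH2:5][O:8]1`. Six atoms make up its ring: C9, C1, C7, C4, C5 and O8. It is a cyclic ester: C9 is the carbonyl carbon, bearing an unlabelled oxygen by a double bond, and O8 is the ester oxygen inside the ring, with single bonds to C9 and C5. Now walk round the ring from C9. C1 is a methylene carbon, standing between the carbonyl carbon C9 and C7. C7 carries no hydrogen. It bears the one substituent of this molecule, a furan ring, joined through a carbon that is not itself bonded to the furan oxygen. C7 is doubly bonded to C4, which bears one hydrogen. C4 is joined to C5, a second methylene carbon, and C5 is bonded to O8, which brings us back to C9.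

Now cut the ring at the two breaking bonds and see what each piece becomes. C9 departs with both of its oxygens: the unlabelled one and O8. With the double bond between O8 and C9 in place, that fragment is `O=[C:9]=[O:8]`, where C9 is doubly bonded to each oxygen. The four carbons that remain form the chain C1, C7, C4, C5, and the double bonds now stand between C1 and C7 and between C4 and C5. That chain is the diene `c1cc([C:7](=[CH2:1])[CH:4]=[CH2:5])co1`. Its two ends, C1 and C5, are methylene ends, C4 still bears its one hydrogen, and the furan ring stays on C7, an inner carbon of the diene. None of the furan bonds is among those that change.

All six bond changes belong to the same step. The path was followed from the saddle point down to both ends, and each of these bonds can be tracked along it.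

A bond's progress is the share made of its change in Wiberg bond order from end to end of the path; the energies, electronic, in the gas phase, at B3LYP-D3(BJ)/def2-SVP, count from the minimum at the reactant end of the path. This step's barrier is 37.2 kcal/mol and its reaction energy +2.0 kcal/mol. The saddle point in numbers: C1-C9 1.71 Å (bond order 0.68) and C5-O8 2.25 Å (bond order 0.25). There the two breaking bonds have come 51% of their way on the mean; in its class, 409 steps computed alike, the median is 53% and eight of ten lie between 50% and 56%: this step lies at the lower edge of that span, within a point of its end. Up to a reaction energy of -0.4 kcal/mol, their median, these steps make up the half with the lower reaction energies, with saddle points at a median of 53%; the other half at 54%: within a point of each other: in this class the two halves do not part; this step is of the half with the higher reaction energies. Its class beside two others computed alike, in the order of their median reaction energies; each gives that median and the median of how far the bonds have come at the saddle points: a Diels-Alder reaction, 3,848 steps: -34.9 kcal/mol, 35%; a hetero-Diels-Alder reaction of a heterodiene with an alkene, 165 steps: -29.0 kcal/mol, 35%; this step's class, 409 steps: -0.4 kcal/mol, 53%. Over the steps of this step's class the bond in C1-C9's place is the further along at the saddle point in 0 of every 100, the one in C5-O8's place in 100; in 0 the two are level or no call can be made; in this step C5-O8 is the further along. In this step's class the bonds have come within 3 points of the class's median in eight of ten or more of the steps: so much to allow for on a next step of the class.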